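The bonds to be made and broken stand in the two structures, `c1ccc([C:6](/[CH:5]=[CH:2]\[CH:3]=[CH2:9])=[CH2:1])cc1>>c1ccc([C:6]2=[CH:5][CH:2]=[CH:3][CH2:9][CH2:1]2)cc1`.

As drawn, from left to right, this step is a 6 pi electrocyclic ring closure.

What is the reactant? It is an open chain of six carbons, running C1, C6, C5, C2, C3, C9. Three double bonds lie along it: C6-C1, C2-C5 and C9-C3. The single bonds C5-C6 and C3-C2 link them. C1 and C9 are the two ends of the chain, and each is a methylene end with two hydrogens. C5, C2 and C3 bear one hydrogen each.

What else sits on the chain? C6 bears a phenyl group, the one substituent on the chain, and it stands next to the end C1. The other end, C9, carries hydrogens alone. The C2-C5 double bond is drawn cis, with C3 and C6 on the same side of it.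

Which bond is made? C9-C1 forms and joins the two ends of the chain. It is the one new bond, and no bond breaks.

What becomes of the bonds along the chain? C6-C1 drops to a single bond, C2-C5 drops to a single bond, and C9-C3 drops to a single bond. C5-C6 rises to a double bond, and C3-C2 rises to a double bond.

What is new in the product? It is a six-membered carbon ring with two double bonds. C1 and C9 now stand side by side as its two methylene groups, and the phenyl group sits on C6, a doubly bonded ring carbon.

On geometries from B3LYP-D3(BJ)/def2-SVP throughout: electronic energies in the gas phase, with barriers from the reactant at its lowest located minimum.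

Between M06-2X/def2-TZVP and ωB97M-V/def2-TZVP this step's barrier moves by +0.2 kcal/mol: from 26.9 kcal/mol to 27.1 kcal/mol.

The 171 steps of its class computed alike show -0.4 kcal/mol in the median for that change, eight of ten between -1.0 kcal/mol and +0.2 kcal/mol: this step lies at the upper edge of that span.

Between M06-2X/def2-TZVP and ωB97M-V/def2-TZVP the class's median move is small, -0.4 kcal/mol: on a next step of this class computed alike it is the allowance that counts: 0.6 kcal/mol around the barrier at M06-2X/def2-TZVP with the median added, as in eight of ten or more of these steps.

On this step itself 26.9 kcal/mol with the median added gives 26.5 kcal/mol, 0.6 kcal/mol from the 27.1 kcal/mol at ωB97M-V/def2-TZVP: within that allowance; with nothing added the two barriers lie 0.2 kcal/mol apart; this step is itself among the 171 steps counted.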